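The forecaster could see the drawing of the step, the bonds marked as changing, the level and the medium, and it could see nothing of the calculation itself: no energy, no length, no bond order. The reaction on the page is `COC(=O)[C:3]1=[CH:4][C@H:2]2[C@@H](Cl)C[C@@H:7]1[O:5][C:6]2=O>>COC(=O)[C:3]1=[CH:7]C[C@H](Cl)[CH:2]=[CH:4]1.O=[C:6]=[O:5]`.

The step drawn here, read from left to right, is a retro-Diels-Alder loss of carbon dioxide from the bicyclic adduct of a 2-pyrone and an alkene.

Start with what anyone can read off that drawing. The reactant has a ring of six carbons: C2, C4, C3, C7, a methylene carbon and a carbon bearing chlorine. The chlorine-bearing carbon is joined to C2, and the methylene carbon links it to C7. A bridge of two atoms, the carbonyl carbon C6 and the oxygen O5, spans the ring from C2 to C7. C3 carries the methyl ester group. Two bonds break, C2-C6 and C7-O5, and that frees the bridge as carbon dioxide. C2-C4 and C3-C7 each rise to a double bond, C4-C3 drops to a single bond, and O5-C6 rises to a double bond. The carbon ring keeps its six atoms and ends as the diene `COC(=O)C1=CC[C@H](Cl)C=C1`, with the ester and the chlorine still on it.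

The forecaster reasoned that the barrier would be paid for by the partial breaking of two single bonds. It reasoned that the pi bonds growing in the ring and in the leaving carbon dioxide would repay part of that. Opening the bicyclic lactone should lower the barrier further, and the ester on C3 should help slightly through the pi system forming at C7. The forecaster judged the chlorine a remote spectator. The forecaster guessed its barrier from these points. For the geometry, the forecaster thought C7-O5 the weaker and more polar bond. It expected oxygen to carry negative character while C7 became allylic beside the ester-bearing alkene. The forecaster concluded that C7-O5 would stretch further than C2-C6, and it guessed a length for each. Both bonds should stand roughly midway between bonded and separated, so the forecaster pictured a central transition state.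

Now the calculation. Unless something else is named, an energy here is an enthalpy at ωB97M-V/def2-TZVP on geometries from B3LYP-D3(BJ)/def2-SVP in the gas phase and a barrier is counted from the minimum at the reactant end of the path. The step as a whole comes with a reaction energy that comes to -8.5 kcal/mol in enthalpy between the minima at the two ends of the path at ωB97M-V/def2-TZVP//B3LYP-D3(BJ)/def2-SVP in the gas phase.

The surroundings come next. Going from the gas phase to a conductor-like polarizable continuum model of acetonitrile at B3LYP-D3(BJ)/def2-SVP, in electronic energy, lowers the barrier, counted from the reactant at its lowest located minimum, by 1.1 kcal/mol. Going from the gas phase to a conductor-like polarizable continuum model of toluene at B3LYP-D3(BJ)/def2-SVP, in electronic energy, moves the barrier, counted from the reactant at its lowest located minimum, by 0.6 kcal/mol: the two values count as about the same.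

Now the climb itself, level by level. The barrier in enthalpy above the minimum at the reactant end of the path in the gas phase, always with the saddle point and the minima on both sides as optimised at B3LYP-D3(BJ)/def2-SVP, comes to 29.0 kcal/mol at B3LYP-D3(BJ)/def2-SVP, 28.6 kcal/mol at B3LYP/6-31G(d), 36.1 kcal/mol at ωB97X-D/def2-SVP, 33.9 kcal/mol at ωB97X-D/def2-TZVP and 35.5 kcal/mol at ωB97M-V/def2-TZVP. The blind forecast of 31.0 kcal/mol for the barrier in enthalpy above the minimum at the reactant end of the path at ωB97M-V/def2-TZVP//B3LYP-D3(BJ)/def2-SVP in the gas phase turned out 4.5 kcal/mol too low.

The geometry of the saddle point is the next thing to look at, one breaking bond at a time. On the carbon side of the bridge, the path starts with C2-C6 at 1.54 Å at the reactant end of the path and reaches C2-C6 at 1.83 Å at the transition state. The forecast of 2.15 Å for C2-C6 turned out 0.32 Å too long.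

At the oxygen end of the bridge, the optimised structures have C7-O5 at 1.45 Å at the reactant end of the path and then C7-O5 at 2.15 Å at the transition state. The forecast of 2.25 Å for C7-O5 turned out 0.10 Å too long, which counts as a hit.

Bond orders come next, and they need a definition: by bond order is meant the Wiberg bond order in the IAO basis, by charge the IAO charge, at B3LYP-D3(BJ)/def2-SVP. Of the two breaking bonds, the bond order of C2-C6 at the transition state, 0.55, is larger than that of C7-O5, 0.28. In the carbon ring, the calculation has a bond order of 1.28 for C2-C4 at the transition state, a bond order of 1.36 for C3-C7 and a bond order of 1.40 for C4-C3. In the departing bridge stands a bond order of 1.52 for O5-C6.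

What remains is the course of the path. The path has a single stage, with a synchronicity of 0.74 at the transition state. Along the path C2-C6 lags behind C7-O5. Counted as progress, C2-C6 stands at 40% of its change in bond order at the transition state, and C7-O5 stands at 69% of its change in bond order. The two breaking bonds have made 54% of their change in bond order on average. The blind forecast that the transition state would be central holds: this is a central transition state.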